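I take the step as drawn: `COC(C[N+:2]([B-:1](F)(F)[CH2:3][CH:7]=[CH2:6])=[CH2:5])OC>>COC(C[N:2]([B:1](F)F)[CH2:5][CH2:6][CH:7]=[CH2:3])OC`.

C6-C5 has to form. C3-B1 has to break. I read the neighbours next. Boron B1 carries two fluorines and the allyl chain, which it holds through C3. Nitrogen N2 is bonded to B1 and double-bonded to C5. Along the chain, C3 is joined to C7, and C7 is double-bonded to C6. The new bond joins the terminal carbon C6 to C5. I walk the loop: B1, N2, C5, C6, C7, C3. That makes six atoms. Three more changes stand in the drawing. C7-C3 rises to a double bond. C6-C7 drops to a single bond. N2-C5 drops to a single bond. The formal charges on B1 and N2 are gone on the right-hand side.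

The step drawn here, read from left to right, is a transfer of the allyl group from boron to the imine carbon within the adduct of an allylborane with an imine, over a ring of six, giving an aminoborane.

In the calculation, the saddle point has this ring of six as a boat.

Now I put my questions. How high is the barrier? From which minimum do I count it? What happens to the number when the same geometries meet other levels?

I settle the terms: the level is ωB97M-V/def2-TZVP//B3LYP-D3(BJ)/def2-SVP in the gas phase, the energies are given in electronic energy and a barrier is counted from the reactant at its lowest located minimum, unless something else is named.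

For this saddle point I write down a 16.8 kcal/mol barrier at ωB97M-V/def2-TZVP//B3LYP-D3(BJ)/def2-SVP in the gas phase, in electronic energy, above the reactant at its lowest located minimum.

Now the zero. The path has a minimum of its own at the reactant end, and I take that one as the next starting point. It gives a 15.3 kcal/mol barrier at ωB97M-V/def2-TZVP//B3LYP-D3(BJ)/def2-SVP in the gas phase, in electronic energy, above the minimum at the reactant end of the path.

Next I hold the structures and change the method. Keeping the structures of the saddle point and of the minima on both sides as B3LYP-D3(BJ)/def2-SVP gave them, the barrier in electronic energy above the reactant at its lowest located minimum in the gas phase is 12.6 kcal/mol at B3LYP-D3(BJ)/def2-SVP, 14.9 kcal/mol at B3LYP/6-31G(d), 14.0 kcal/mol at B3LYP-D3(BJ)/def2-TZVP, 11.9 kcal/mol at PBE0-D3(BJ)/def2-TZVP and 16.8 kcal/mol at ωB97M-V/def2-TZVP.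

I go through the shifts one by one. Going from B3LYP-D3(BJ)/def2-SVP to B3LYP/6-31G(d)//B3LYP-D3(BJ)/def2-SVP, in electronic energy in the gas phase, raises the barrier, counted from the reactant at its lowest located minimum, by 2.3 kcal/mol. Next on my list, going from B3LYP-D3(BJ)/def2-SVP to B3LYP-D3(BJ)/def2-TZVP//B3LYP-D3(BJ)/def2-SVP, in electronic energy in the gas phase, raises the barrier, counted from the reactant at its lowest located minimum, by 1.4 kcal/mol. Last, going from B3LYP-D3(BJ)/def2-SVP to PBE0-D3(BJ)/def2-TZVP//B3LYP-D3(BJ)/def2-SVP, in electronic energy in the gas phase, moves the barrier, counted from the reactant at its lowest located minimum, by 0.7 kcal/mol: the two values count as about the same.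

I turn to where the step leads. The geometry's own level has a reaction energy of -24.7 kcal/mol at B3LYP-D3(BJ)/def2-SVP in the gas phase, in electronic energy, between the minima at the two ends of the path. The step ends with a reaction energy of -25.0 kcal/mol at ωB97M-V/def2-TZVP//B3LYP-D3(BJ)/def2-SVP in the gas phase, in electronic energy, between the minima at the two ends of the path.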